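Follow the reaction `C=C/[CH:8]=[N+:4](\C)[CH2-:6].C/[CH:1]=[CH:7]\CO>>C=C[C@H:8]1[N:4](C)[CH2:6][C@H:1](C)[C@@H:7]1CO` along its path, and state where its transition state lies and how high its barrier is.

Two bonds have to be made, C8-C7 and C6-C1, and none has to be broken outright. C8-N4 drops to a single bond, and C7-C1 drops to a single bond.

As drawn, from left to right, this step is a 1,3-dipolar cycloaddition of an azomethine ylide to an alkene.

The dipole is `C=C/[CH:8]=[N+:4](\C)[CH2-:6]`, and its chain runs from C8 through N4 to C6. C8 carries a vinyl group and is joined to N4 by a double bond, N4 carries a methyl group and the formal positive charge, and C6 is a methylene end with the formal negative charge. The alkene is `C/[CH:1]=[CH:7]\CO`: C1 carries a methyl group, C7 carries a hydroxymethyl group, and a double bond joins the two. In the product `C=C[C@H:8]1[N:4](C)[CH2:6][C@H:1](C)[C@@H:7]1CO`, C8 is joined to C7 and C6 is joined to C1. Its ring has five members, in the order C8, N4, C6, C1, C7. The vinyl group stays on C8, the methyl groups stay on N4 and C1, and the hydroxymethyl group stays on C7. C1 and C7 remain bonded to each other in the ring, as do C8 and N4, and N4 and C6.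

That much can be read off the drawings. The heights and distances along the path have to come from the calculation. For the energies, unless something else is named, barriers are counted from the complex of the two partners and given in electronic energy, in the gas phase, at B3LYP-D3(BJ)/def2-SVP. The bond orders are of Wiberg's kind, in the IAO basis and the charges are IAO charges.

The atoms to watch are C8 and C7 on the one side and C6 and C1 on the other. At 25% of the stretch of the path in which the bonds change, the electronic energy at B3LYP-D3(BJ)/def2-SVP in the gas phase is 5.3 kcal/mol above the complex of the two partners, with C8-C7 at 2.69 Å (bond order 0.12), C6-C1 at 2.53 Å (0.15).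

Where does the transition state lie? The transition state is reached at 38% of the stretch of the path in which the bonds change.

How far have the bond changes come there? Judged by how far the bond changes have come at the transition state, 27% on average (under 40% early, over 60% late), the transition state is early; the per cent of the stretch says where it lies on the way, which is another measure.

How high is the barrier? The calculation gives a barrier that comes to 6.6 kcal/mol in electronic energy above the complex of the two partners at B3LYP-D3(BJ)/def2-SVP in the gas phase. Beside it stands a barrier that comes to 7.9 kcal/mol in electronic energy above the complex of the two partners at ωB97M-V/def2-TZVP//B3LYP-D3(BJ)/def2-SVP in the gas phase.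

Along the path the bonds change in one stage.

Beyond the saddle point, the carbon pairs to look at are again C8 with C7 and C6 with C1. At 51% of the stretch of the path in which the bonds change, the electronic energy at B3LYP-D3(BJ)/def2-SVP in the gas phase is 4.3 kcal/mol above the complex of the two partners, with C8-C7 at 2.41 Å (bond order 0.37), C6-C1 at 2.12 Å (0.51).

From the point at 51% of that stretch the energy has 50.0 kcal/mol yet to fall to the minimum at the product end of the path. The calculation finds a reaction energy of -45.7 kcal/mol in electronic energy between the minima at the two ends of the path at B3LYP-D3(BJ)/def2-SVP in the gas phase. For steps of this kind the more reliable ωB97M-V/def2-TZVP puts the reaction energy about 9 kcal/mol lower than B3LYP-D3(BJ)/def2-SVP does, which would make it about -55 kcal/mol for this step.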